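`C[CH2:4][OH:1].Clc1ccc([N:7]=[CH2:3])cc1>>C[CH:4]=[O:1].Clc1ccc([NH:7][CH3:3])cc1`

`C[CH2:4][OH:1].CC(C)[N:7]=[CH2:3]>>C[CH:4]=[O:1].CC(C)[NH:7][CH3:3]`

Taken from left to right as drawn, the one reaction is an uncatalysed transfer of two hydrogens from an alcohol to an imine and so is the other.

Same in both members: the alcohol partner, ethanol, which ends up as acetaldehyde, and the imine's methylene end, C3 double-bonded to N7. In the 4-chlorophenyl member, the left-hand side holds ethanol and the imine carrying the 4-chlorophenyl group on N7. Its right-hand side holds acetaldehyde and a secondary amine, with C3 now a methyl carbon on N7. The isopropyl member has those same partners on each side, with the isopropyl group on N7 in place of the 4-chlorophenyl group.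

Bond changes, noted once for both members: the right-hand side has two bonds that the left-hand side does not, H4-C3 and H1-N7. Two bonds are gone, H4-C4 and O1-H1. C4-O1 rises to a double bond, and C3-N7 drops to a single bond.

The one changed group is the substituent on N7. On each side of each reaction, its attaching carbon is bonded directly to N7, an atom whose bonds change. It is absent from ethanol and acetaldehyde. The chlorine of the 4-chlorophenyl group lies further off, para to that attaching carbon.

Both reaction energies are defined alike: the difference between the separate, relaxed molecules of the two sides, with the left-hand side subtracted; the structures of reactants and products were optimised once, at B3LYP-D3(BJ)/def2-SVP, and their harmonic frequencies come from that level too; the level B3LYP-D3(BJ)/def2-SVP and the gas phase are common to the four reaction energies; two reaction energies within 1.0 kcal/mol of each other are too close to call; otherwise the more negative one is named as the lower; a molecule's zero-point-corrected energy takes in, beside the electronic energy, the energy that its harmonic vibrations keep at absolute zero.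

In electronic energy the 4-chlorophenyl member shows a reaction energy of -14.7 kcal/mol, the isopropyl member one of -9.2 kcal/mol: the 4-chlorophenyl member is lower in reaction energy by 5.5 kcal/mol.

The 4-chlorophenyl member's reaction energy in the zero-point-corrected energy amounts to -15.2 kcal/mol, the isopropyl member's to -9.5 kcal/mol: the 4-chlorophenyl member is lower in reaction energy by 5.7 kcal/mol.

Subtracting the 4-chlorophenyl member's reaction energy from the isopropyl member's gives the energy of a formal exchange: the isopropyl member's reaction forwards, the 4-chlorophenyl member's backwards.

The step from electronic energy to the zero-point-corrected energy changes the reaction energy of the 4-chlorophenyl member by -0.5 kcal/mol and that of the isopropyl member by -0.3 kcal/mol; the difference between the two changes by 0.2 kcal/mol, from +5.5 kcal/mol to +5.7 kcal/mol.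

The count for this class covers 133 pairs built from 123 reactions: 0.2 kcal/mol is the median size of a difference's change, 0.3 kcal/mol that of a reaction energy's shift; in eight pairs out of ten the change is 0.3 kcal/mol or less; a lower member is named in electronic energy in 91 pairs; in the zero-point-corrected energy that member stays lower in 90, gives way in none, and the call is too close in 1; that count includes this pair.

For a pair of the class that was not counted, the difference in electronic energy is kept as the estimate in the zero-point-corrected energy, with 0.3 kcal/mol either way covering eight cases out of ten; of the 91 ranked pairs the ranking survives in 90; single reaction energies are shifted more, but less than twice as much: 0.3 kcal/mol against 0.2 kcal/mol in the median; the 0.3 kcal/mol reflects how the differences scatter, not how accurate the harmonic treatment is.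

In this pair the difference changes by 0.2 kcal/mol, within the rule's 0.3 kcal/mol; the ranking is the same both times: the 4-chlorophenyl member lies lower in electronic energy and in the zero-point-corrected energy.

How often such an estimate holds was counted on some computed cases of the class; for further cases it may hold less often.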